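`O=[N+]([O-])c1ccc(-c2ccc[c:6]([N:9]=[N+:8]=[N-:1])[n:2]2)cc1`

One new bond has to be made, N2-N1, from the ring nitrogen N2 of the pyridine to the terminal azide nitrogen N1, and nothing has to break outright. In the same step C6-N9 gains double-bond character, and N9-N8 and N8-N1, drawn as double bonds in the azide, go down in order to become bonds of the new ring.

The starting material is `O=[N+]([O-])c1ccc(-c2ccc[c:6]([N:9]=[N+:8]=[N-:1])[n:2]2)cc1`. It is a pyridine with two groups on it, one on each of the two ring carbons that flank the ring nitrogen. On one side, C6 carries the azide group through N9, with the chain running N9, N8, N1. As drawn, N8 has a formal plus charge and N1 a formal minus charge. On the other side of N2, the ring carbon carries a phenyl ring, and that phenyl ring has a nitro group at the position opposite its link to the pyridine. The remaining three pyridine carbons each carry a hydrogen.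

C6 and N2 are already bonded, so joining N1 to N2 closes a ring through C6, N9, N8, N1 and N2. No second molecule takes part, and no atom is lost, so the product is an isomer of the starting material: `O=[N+]([O-])c1ccc(-c2ccc[c:6]3[n:9][n:8][n:1][n:2]23)cc1`. It has a five-membered ring of four nitrogens and one carbon, fused to the six-membered ring of the old pyridine. The two rings share the edge between C6 and N2, and N2 now has three ring bonds. The formal charges drawn on the azide are gone. The nitrophenyl group stays on its original carbon, directly beside N2, and the nitro group stays where it was on the phenyl ring.

A card of this reaction's class is counted over 40 reactions that we have computed ourselves, each with a path that joins its two ends; each is, as drawn, an azide-tetrazole ring closure; all of them start from a 2-azidopyridine with a group at position 6. At ωB97M-V/def2-TZVP//B3LYP-D3(BJ)/def2-SVP in the gas phase, all energies are electronic; a barrier counts from the minimum at the reactant end of the path. The card's median barrier is 20.2 kcal/mol, and eight of ten of its barriers lie between 19.6 kcal/mol and 22.3 kcal/mol. With each member left out in turn, the median of the others misses its barrier by 0.9 kcal/mol on the mean and comes within two kcal/mol for 88% of them. For this reaction the estimate, the median of the other members, is 20.2 kcal/mol. The barrier from the calculation itself is 20.3 kcal/mol. This barrier lies inside the span in which eight of ten of the card's barriers lie. The estimate missed by 0.1 kcal/mol, too low; that is smaller than the card's mean error of 0.9 kcal/mol. At the saddle point, N2-N1: between 1.89 Å and 1.98 Å in eight of ten of the card's reactions, 1.96 Å by the card's estimate, 1.95 Å in the calculation. The saddle point is early, judged by how far the bond changes have come.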